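`Br[c:1]1o[cH:2][cH:9][cH:6]1.CO/[CH:3]=[CH:7]/C#N`

Start with the bonds, class. C1-C3 forms and C2-C7 forms; these are the two new bonds between `Br[c:1]1o[cH:2][cH:9][cH:6]1` and `CO/[CH:3]=[CH:7]/C#N`. Inside the five-membered ring of the bromofuran, C1-C6 drops to a single bond, C9-C2 drops to a single bond, and C6-C9 rises to a double bond. In the alkene partner, C3-C7 drops to a single bond. Who carries what? C1 bears the bromine, C3 the methoxy group, C7 the cyano group, and C2 bears a hydrogen. The product is the oxygen-bridged bicycle `CO[C@H:3]1[C@@:1]2(Br)O[C@H:2]([CH:9]=[CH:6]2)[C@@H:7]1C#N`.

At the saddle point the reacting atoms form a ring of six atoms, and the approach is endo. You can draw all of that with a pencil. What the pencil leaves open is the energy. How high is the barrier? And how does its value depend on the level at which you ask? The saddle point and the minima on both sides were optimised once, at B3LYP-D3(BJ)/def2-SVP; every other level is a single point on those structures.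

A convention before any value: what follows is electronic energy at B3LYP-D3(BJ)/def2-SVP in the gas phase wherever nothing else is named, with each barrier counted from the separated molecules.

Now the barriers, level after level: the barrier in electronic energy above the separated molecules in the gas phase, always with the saddle point and the minima on both sides as optimised at B3LYP-D3(BJ)/def2-SVP, comes to 23.6 kcal/mol at B3LYP-D3(BJ)/def2-SVP, 32.7 kcal/mol at B3LYP/6-31G(d), 33.8 kcal/mol at B3LYP/def2-SVP, 22.5 kcal/mol at B3LYP-D3(BJ)/6-31G(d), 23.2 kcal/mol at M06-2X/6-31G(d) and 25.9 kcal/mol at ωB97X-D/def2-SVP.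

Next question: where does the product lie against the two reactants? The geometry's own level yields a reaction energy of -2.6 kcal/mol in electronic energy between the separate, relaxed molecules of the two sides at B3LYP-D3(BJ)/def2-SVP in the gas phase. For the next two levels you find a reaction energy of 3.9 kcal/mol in electronic energy between the separate, relaxed molecules of the two sides at B3LYP/6-31G(d)//B3LYP-D3(BJ)/def2-SVP in the gas phase and a reaction energy of 6.6 kcal/mol in electronic energy between the separate, relaxed molecules of the two sides at B3LYP/def2-SVP//B3LYP-D3(BJ)/def2-SVP in the gas phase. After these there is a reaction energy of -5.4 kcal/mol in electronic energy between the separate, relaxed molecules of the two sides at B3LYP-D3(BJ)/6-31G(d)//B3LYP-D3(BJ)/def2-SVP in the gas phase. The remaining two levels show a reaction energy of -9.6 kcal/mol in electronic energy between the separate, relaxed molecules of the two sides at M06-2X/6-31G(d)//B3LYP-D3(BJ)/def2-SVP in the gas phase and a reaction energy of -7.6 kcal/mol in electronic energy between the separate, relaxed molecules of the two sides at ωB97X-D/def2-SVP//B3LYP-D3(BJ)/def2-SVP in the gas phase.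

Now set each barrier against that of the geometry's own level, in the same order. To begin, in electronic energy in the gas phase, the change from B3LYP-D3(BJ)/def2-SVP to B3LYP/6-31G(d)//B3LYP-D3(BJ)/def2-SVP raises the barrier, counted from the separated molecules, by 9.2 kcal/mol. What does the dispersion term alone do? Here at B3LYP-D3(BJ)/def2-SVP, in electronic energy, the D3(BJ) dispersion term lowers the barrier, counted from the separated molecules, by 10.3 kcal/mol. Keeping that term and exchanging the basis set, in electronic energy in the gas phase, the change from B3LYP-D3(BJ)/def2-SVP to B3LYP-D3(BJ)/6-31G(d)//B3LYP-D3(BJ)/def2-SVP lowers the barrier, counted from the separated molecules, by 1.1 kcal/mol. Then, in electronic energy in the gas phase, the change from B3LYP-D3(BJ)/def2-SVP to M06-2X/6-31G(d)//B3LYP-D3(BJ)/def2-SVP moves the barrier, counted from the separated molecules, by 0.3 kcal/mol, which counts as about the same. Finally, in electronic energy in the gas phase, the change from B3LYP-D3(BJ)/def2-SVP to ωB97X-D/def2-SVP//B3LYP-D3(BJ)/def2-SVP raises the barrier, counted from the separated molecules, by 2.3 kcal/mol.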